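`C1CC(/[C:4](=[O+:6]/[O-:3])[CH:2]2CCC2)C1>>C1CC([C:4]([O:6][OH:3])=[C:2]2CCC2)C1`

`C1COC(/[C:4](=[O+:6]/[O-:3])[CH:2]2OCCO2)O1>>C1COC([C:4]([O:6][OH:3])=[C:2]2OCCO2)O1`

As drawn, from left to right, either reaction is a 1,4-shift of a hydrogen from the syn alkyl group of a carbonyl oxide to its end oxygen.

The single change between the two structures is the group on C4: the cyclobutyl member carries a cyclobutyl group there, the 1,3-dioxolan-2-yl member a 1,3-dioxolan-2-yl group, and in each molecule C4 bears two copies of that group. The cyclobutyl group is a four-membered ring of carbon atoms. The 1,3-dioxolan-2-yl group is a five-membered ring with two oxygen atoms, attached through the carbon atom between them. Each reactant is a carbonyl oxide: C4 is double-bonded to O6, which carries the positive formal charge, and O6 is bonded to the end oxygen O3, which carries the negative one. C2 is the ring carbon of one copy, bonded to C4 and bearing H2. In both members H2-C2 breaks and H2-O3 forms. C2-C4 rises to a double bond, and C4-O6 drops to a single bond. C2 is thus an atom of the changed group itself, and the second copy is attached to C4 with none of its atoms labelled. In each product C2 is double-bonded to C4, C4 carries O6, O6 carries O3, and O3 carries the former H2.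

Every barrier below is an electronic energy at B3LYP-D3(BJ)/def2-SVP; for either member a barrier is the height above the reactant at its lowest located minimum; the geometries come from the gas phase for both media; at 1.0 kcal/mol or less a gap counts as too close to call.

The cyclobutyl member comes to a barrier of 17.0 kcal/mol in the gas phase, the 1,3-dioxolan-2-yl member to one of 22.7 kcal/mol: the two lie 5.7 kcal/mol apart, and the cyclobutyl member has the lower barrier.

For the cyclobutyl member the barrier in a conductor-like polarizable continuum model of toluene is 18.7 kcal/mol, for the 1,3-dioxolan-2-yl member it is 23.2 kcal/mol: the cyclobutyl member has the lower one, by 4.5 kcal/mol.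

Between the gas phase and the conductor-like model of toluene the two barriers move by +1.7 kcal/mol (the cyclobutyl member) and +0.5 kcal/mol (the 1,3-dioxolan-2-yl member): the gap (the 1,3-dioxolan-2-yl member's barrier less the cyclobutyl member's) goes from +5.7 kcal/mol to +4.5 kcal/mol and so moves by 1.2 kcal/mol.

Over 82 counted pairs, made of 38 reactions of this class, 1.1 kcal/mol is the median size of a barrier's move and 0.4 kcal/mol that of a gap's; eight of ten gaps move by 1.0 kcal/mol or less; where the gap is called in the gas phase, in 54 pairs, the order holds in the conductor-like model of toluene in 48, turns in none and is too close to call in 6; this pair is among those counted.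

With a further pair of the class in view, what the gap is in the gas phase serves as the estimate in the conductor-like model of toluene, and 1.0 kcal/mol is what eight of ten keep within; a single barrier is another matter: its median move, 1.1 kcal/mol, is at least twice the gap's, 0.4 kcal/mol; none of these numbers says how accurate the continuum model is.

Here the gap moves by 1.2 kcal/mol and so lies beyond the 1.0 kcal/mol that eight of ten keep; the pair's order holds: the cyclobutyl member has the lower barrier in the gas phase and in the conductor-like model of toluene.

How often such an estimate holds was counted on some computed cases of the class; for further cases it may hold less often.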